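Notes to self on the ring-forming addition `CC(=O)[CH:4]=[N+:8]=[N-:2].CS(=O)(=O)[C:6](C)=[CH2:1]>>CC(=O)[C@H:4]1[N:8]=[N:2][C@@:6](C)(S(C)(=O)=O)[CH2:1]1`. What the forecaster could see: the drawn structures, the list of bonds that change, the method and the medium. What it could not see: any calculated number, so no length, no bond order, no energy.

Bookkeeping before anything else: partner A is `CC(=O)[CH:4]=[N+:8]=[N-:2]`, which bears N2, C4 and N8, and partner B is `[CH2:1]=[C:6](C)S(C)(=O)=O`, which bears C1 and C6. From the drawing, C4 carries the acetyl group and a hydrogen. C6 carries a methyl group and the methylsulfonyl group, and C1 is the methylene end of the alkene. The bond C4-C1 forms and the bond N2-C6 forms, so a ring closes. The ring of the drawn product has five atoms and keeps a nitrogen-nitrogen double bond. In the drawing C1-C6 drops to a single bond, and C4-N8 drops to a single bond as well.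

Now the forecast, retold briefly. The forecaster reasoned that C4 is the nucleophilic end of the diazo unit and would seek the bare methylene C1. The forecaster thought that the acetyl group would take density away from C4. It reasoned that the sulfonyl group would leave the alkene short of electrons too. With both partners of that kind, the forecaster expected a cycloaddition of middling speed. It also expected the cost of organising two molecules into one ring to add to the free-energy barrier. The acetyl arrangement was expected neither to help nor to hinder. On geometry, the forecaster argued that N2 would have to reach a carbon that is turning quaternary and already bears two groups. It therefore expected the N2-C6 contact to be clearly the longer of the two at the saddle point. From that long contact, and from a C6 that it pictured as hardly pyramidal yet, the forecaster concluded that the transition state would lie on the early side.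

On to the calculation, starting with geometry. At the saddle point the reacting atoms form a ring of five atoms, with the acetyl carbonyl group s-trans to the reacting C4-N8 double bond, and the path has a single stage. The optimised structure has a C4-C1 distance of 2.12 Å at the transition state. The forecast of 2.20 Å for C4-C1 is 0.08 Å longer than the calculated value and counts as a hit. The other new contact shows an N2-C6 distance of 2.29 Å. For this nitrogen-carbon contact, the forecast of 2.75 Å for N2-C6 is 0.46 Å longer than the calculated value. For reference, the finished ring has a C4-C1 distance of 1.53 Å at the product end of the path and an N2-C6 distance of 1.50 Å. The vibration that carries the system over the saddle point has a single imaginary frequency of 440i cm-1; of the stretching of the two forming bonds in the imaginary mode, C4-C1 makes up 65%.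

How far have the bonds come? A convention is needed here: by bond order is meant the Wiberg bond order in the IAO basis, by charge the IAO charge, at B3LYP-D3(BJ)/def2-SVP. With that fixed, the bond order of C4-C1 at the transition state, 0.42, is larger than that of N2-C6, 0.29. The three other bonds of the ring show a C4-N8 bond order of 1.22 at the transition state, a C1-C6 bond order of 1.50 and an N8-N2 bond order of 2.30. Expressed as progress, C4-C1 stands at 43% of its change in bond order, and N2-C6 stands at 30% of its change in bond order. On average the two forming bonds stand at 36% of their change in bond order. As to where the saddle point lies on the path, the blind forecast that the transition state would be early holds: this is an early transition state.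

Charge flow, for my own records: partner A has given up 0.11 e of charge at the transition state.

Energies come last, and they need their convention too: unless something else is named, an energy here is a free energy (harmonic, 1 M) at ωB97M-V/def2-TZVP on geometries from B3LYP-D3(BJ)/def2-SVP in the gas phase, and a barrier is counted from the complex of the two partners. Bending the two molecules into their saddle-point shapes has a price, and the electronic distortion energy of partner A at B3LYP-D3(BJ)/def2-SVP in the gas phase, 22.2 kcal/mol, is larger than that of partner B, 10.4 kcal/mol. Set against this price stands an electronic interaction energy of -25.4 kcal/mol between the two distorted partners at the transition state at B3LYP-D3(BJ)/def2-SVP in the gas phase. Counted in that same way, the saddle point has a barrier in electronic energy above the separated molecules at B3LYP-D3(BJ)/def2-SVP in the gas phase that comes to 7.1 kcal/mol. The ring closure itself comes with a reaction energy in free energy (harmonic, 1 M) between the minima at the two ends of the path at ωB97M-V/def2-TZVP//B3LYP-D3(BJ)/def2-SVP in the gas phase that comes to -17.9 kcal/mol. The quantity I really want to remember is a barrier in free energy (harmonic, 1 M) above the complex of the two partners at ωB97M-V/def2-TZVP//B3LYP-D3(BJ)/def2-SVP in the gas phase that comes to 22.2 kcal/mol. The blind forecast of 24.0 kcal/mol for the barrier in free energy (harmonic, 1 M) above the complex of the two partners at ωB97M-V/def2-TZVP//B3LYP-D3(BJ)/def2-SVP in the gas phase lies 1.8 kcal/mol over the calculated value and counts as a hit.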